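The drawing to start from is `CO[C:5]1=[CH:4][C:3](=O)[C@@H:2]1OC(F)(F)F>>CO/[C:5]([CH:4]=[C:3]=O)=[CH:2]/OC(F)(F)F`. On the left stands a four-membered ring of C2, C3, C4 and C5, and the groups on it are easy to tell apart. C5 carries a methoxy group and is joined by a double bond to C4, which carries one hydrogen. C3 is the ketone carbon, standing between C4 and C2. C2 carries one hydrogen and a trifluoromethoxy group, and it is the one stereocentre in the drawing. The two oxygen groups stand on neighbouring ring carbons, C5 and C2, and C2 is also the ring neighbour of the ketone carbon.

Now the right side. Count the atoms and nothing has been added or taken away: this is an isomer of the starting ring, and every hydrogen stays on its own carbon. The ring is gone, and the carbons run in an open chain from C3 through C4 and C5 to C2. C3 holds on to its oxygen and has double bonds on both sides, one to that oxygen and one to C4. That end of the chain is a ketene. C3-C2 breaks, C3-C4 rises to a double bond, C4-C5 drops to a single bond, and C5-C2 rises to a double bond. One bond breaks and none forms. C2 has stopped being a stereocentre, and the product is drawn with the methoxy and trifluoromethoxy groups on opposite sides of C5-C2. What a chemist handling this ring wants to know is the height of the barrier to that opening.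

Energies are electronic, at B3LYP-D3(BJ)/def2-SVP; the barrier is counted from the minimum at the reactant end of the path; each number in a solvent rests on single points at the gas-phase geometries and is set against the gas phase; 0.5 kcal/mol or less counts as about the same. For this ring opening the calculation gives a barrier of 29.5 kcal/mol in the gas phase. In acetonitrile the conductor-like model raises the barrier by 2.2 kcal/mol and SMD raises it by 2.7 kcal/mol. In toluene the conductor-like model raises the barrier by 1.2 kcal/mol and SMD raises it by 1.8 kcal/mol. Acetonitrile leaves the barrier 1.0 kcal/mol above where toluene leaves it, both in the conductor-like model. Charges are IAO charges. The labelled atoms are the four ring carbons as drawn, C2, C3, C4 and C5, and the bonds that change at them are C3-C2, C3-C4, C4-C5 and C5-C2. At the transition state the labelled atoms bear 0.25 e more charge, signs aside, than at the reactant end of the path. In every 100 steps computed alike whose labelled atoms bear over 0.10 e more charge, signs aside, at the transition state, acetonitrile in the conductor-like model lowers the barrier in 64, raises it in 16 and leaves it about the same in 20: this step belongs to the 16 with the higher barrier; in SMD acetonitrile raises this step's barrier.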